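Reacting atoms and their neighbours, as drawn: `C(C(Nc1ccc2c([nH]c(=O)cc2)n1)=O)C[N:3](CCC(Nc1ccc2c(nc(C)cc2)n1)=O)CCC[CH2:2][Br:5]>>C1CC[N+:3](CCC(=O)Nc2ccc3c(nc(cc3)C)n2)([CH2:2]1)CCC(Nc1ccc2c(n1)[nH]c(=O)cc2)=O.[Br-:5]`. N3 is a neutral tertiary amine nitrogen with three carbon arms. Two arms are two-carbon chains that run to amide groups. Each amide carries a fused two-ring end: one of these ends has a methyl group, and the other has a ring amide. The third arm is a four-carbon chain, and its terminal carbon C2 is a methylene group bonded to Br5. The new bond is N3-C2, and C2-Br5 breaks. The products are a cation with a five-membered ring and bromide.

In kind, the step is a cyclisation in which an amine displaces bromide from its own chain.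

What should that cost? The forecaster reasoned that a neutral molecule splitting into a cation and an anion would separate charge at a high cost. It pictured a late transition state, with the carbon-bromine bond stretched well beyond its normal length and the forming bond fairly short. The forecaster reasoned that the two amide groups and the ring amide would offer their hydrogens to the departing bromide and offset much of that penalty. It judged that this help and the preorganisation of the tether would put the barrier below that of a simple amine and alkyl bromide.

Now the geometries. In the reactant the computation shows C2-Br5 at 1.95 Å in the path's first minimum. For the product, the optimised structure shows an N3-C2 separation of 1.53 Å at the product end of the path. Between them stands the saddle point, with N3-C2 of length 2.00 Å and C2-Br5 at 2.53 Å at the saddle point. For the forming bond, the forecast of 2.08 Å for N3-C2 is 0.08 Å longer than the calculated value. The guess of 2.50 Å for C2-Br5 is 0.03 Å shorter than the calculated value.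

Next, the bonding. The Wiberg bond orders were taken from GFN2-xTB. They give N3-C2 with a bond order of 0.35 at the transition state and C2-Br5 with a bond order of 0.52.

How high is the climb? A neural network potential named OrbMol v2 provided both energies and geometries. Gas-phase electronic energy is meant, counted from the minimum on the reactant side, save where noted. The calculation arrives at a 25.2 kcal/mol barrier. The blind forecast of 24.0 kcal/mol for the barrier lies 1.2 kcal/mol under the calculated value. The product side comes with a reaction energy of -5.9 kcal/mol, between the two end minima, with the products still together as an ion pair. The path was traced from a single initial conformer. The potential was fitted to ωB97M-V with def2-TZVPD.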